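`C1CN(CCC1C[CH2:6][N:1]([C:4]([c:2]1ccccc1)=[O:5])[CH2:3]C)Cc1ccccc1`

The part that moves is the bond C4-N1 in this molecule: `C1CN(CCC1C[CH2:6][N:1]([C:4]([c:2]1ccccc1)=[O:5])[CH2:3]C)Cc1ccccc1`. The step is a turn around the carbon-nitrogen bond of a tertiary amide. Carbon C4 carries O5 and a phenyl ring through C2, and N1 carries an ethyl group through C3 and a chain through C6 that runs on to a piperidine ring with a benzyl group on its nitrogen. OrbMol v2 (a neural network potential) gave both energies and geometries.

The forecast was made blind: the forecaster saw the structures, the kind of step and a remark on the starting form, and no number. The forecaster took C4-N1 as a bond with partial double-bond character, born of the nitrogen lone pair spreading into the carbonyl, and reasoned that the barrier was mainly the price of breaking that overlap. The ring on C4 was judged to lower the barrier relative to a simple aliphatic amide, for the alkyl groups on N1 crowded it out of the carbonyl plane at the start, and that strain eased as the amide turned. The ring could then swing toward conjugation with the carbonyl, partly making up for the lost nitrogen donation. With C3 and C6 both unbranched methylene carbons, the forecaster took start and end to be almost equal in energy and gave the distant piperidine and benzyl parts little weight beyond folding contacts. The gas phase, offering nothing to stabilise the polar starting form, was thought to trim the barrier, and the better saddle was taken to be the one with the nitrogen lone pair pointing away from the oxygen. At the saddle, N1 was pictured turning pyramidal while the axis lost its double-bond character and stretched.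

Barriers start from the starting minimum, in gas-phase electronic energy, save where noted. The path climbs to a saddle point 13.8 kcal/mol above the start in electronic energy. The path started from one starting conformer. Thermal corrections give 14.1 kcal/mol as the free energy of activation at 298 K and one atmosphere (Grimme's treatment of low modes). For the barrier in electronic energy the forecast was 14.0 kcal/mol, 0.2 kcal/mol too high. End minus start comes to 0.1 kcal/mol in electronic energy, and the two count as level. In free energy at 298 K the end lies at 0.0 kcal/mol against the start. At the start C6 stands on the side of O5, and at the end C3 does. The torsion angle O5-C4-N1-C3 passes from about 155° at the start to 54° at the saddle and to about 0° at the end. The torsion angle O5-C4-N1-C6 is about 0° at the start, -73° in the transition structure and about 170° at the end. At the transition state C6 and C3 straddle the carbonyl plane and lean toward O5. At the start the total of the bond angles around N1 is 356°, at the saddle point about 335°, at the end 360°. At the transition state C4-N1 stands at 1.44 Å; it is 1.36 Å at the start and 1.36 Å at the end. The forecast of 1.45 Å for the axis at the saddle point came out 0.01 Å too long. At the transition state C4-O5 measures 1.21 Å; it is 1.22 Å at the start and 1.22 Å at the end. C4-C2 is 1.50 Å at the start, 1.49 Å in the transition state and 1.50 Å at the end. OrbMol v2 mimics ωB97M-V in def2-TZVPD. A turn about C4-C2 comes with the motion. Only one of the two paths over the top was computed.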